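In `C[C@:8]12NC[N@@+:5]1(O)[CH-:2]2>>C[C:8]1=[CH:2][N:5](O)CN1`, a methyl group sits on C8, a hydroxy group sits on N5, and C2 bears one hydrogen. A carbon-nitrogen bond breaks and a carbon-carbon single bond becomes a double bond: this step and the other members of its class, steps that start from one molecule, taken from a public data set and computed anew, share this pattern of bonds. In the steps of one class the same bonds change and the same ones share an atom; the members have at most 10 non-hydrogen atoms. The reactant is an overall neutral bicyclic molecule with two opposite formal charges on neighbouring atoms: N5 is a positively charged nitrogen and C2 a negatively charged carbon. N5 has four bonds to non-hydrogen atoms, which reach C2, C8, the hydroxy oxygen and a methylene carbon. C8 likewise has four such bonds, which reach C2, N5, the methyl carbon and a nitrogen bearing one hydrogen. That nitrogen is joined to the methylene carbon. Two rings share the N5-C8 bond: a three-membered ring of C2, N5 and C8, and a four-membered ring of N5, C8, the amine nitrogen and the methylene carbon. In the step, N5-C8 breaks and C8-C2 rises to a double bond. The product has a single five-membered ring that contains the new double bond. Its N5 is a neutral nitrogen with three bonds, and its C2 is an uncharged alkene carbon. Counted from the minimum at the reactant end of the path: electronic energies, gas phase, geometries from B3LYP-D3(BJ)/def2-SVP throughout. Between B3LYP/def2-SVP and B3LYP-D3(BJ)/def2-SVP this step's barrier moves by +0.2 kcal/mol: from 9.7 kcal/mol to 9.9 kcal/mol. For that change the class's median is +0.2 kcal/mol over 87 steps computed alike; eight of ten lie between -0.1 kcal/mol and +0.5 kcal/mol; this step lies inside that span. A small median move, +0.2 kcal/mol: the allowance is what to mind; take the barrier at B3LYP/def2-SVP of a next step computed alike and add the median of its class; the barrier at B3LYP-D3(BJ)/def2-SVP should lie within 0.3 kcal/mol of that: it held in eight of ten or more of these steps. With nothing added this step's barriers at B3LYP/def2-SVP and at B3LYP-D3(BJ)/def2-SVP lie 0.2 kcal/mol apart; once the median is added the distance is 0.0 kcal/mol (the sum: 9.9 kcal/mol): within the allowance. The 87 steps counted include this step.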